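The forecaster could see two drawn structures and the list of bonds that change; it could see no energy, no distance and no geometry of the saddle point. The starting material is `N#[C:2][NH:7]C/[C:1](N)=[CH:8]/N`, an open chain. N7 bears a hydrogen and the cyano carbon C2, and a methylene group joins N7 to C1. C1 carries an amino group and is double-bonded to C8, which carries an amino group of its own. The product is `N#[C:2][CH:8](N)[C:1]1(N)C[NH:7]1`. In it the cyano group stands on C8, and N7, the methylene carbon and C1 make up a three-membered ring. Two bonds form, C8-C2 and N7-C1, and one bond, N7-C2, breaks. The reacting atoms N7, C2, C8 and C1 form a ring of four atoms at the transition state.

The forecaster reasoned that a shift through four centres is cramped and electronically unfavourable. It expected the product to pay for its small ring as well, and for the conjugation between the amino groups and the double bond that would be given up. The forecaster thought the two amino groups make C8 nucleophilic, so that its attack on C2 should be the most natural part of the event. It therefore expected the new carbon-carbon bond to be fairly short at the saddle point. The forecaster judged N7 a poor nucleophile, so that its bond to C1 should form reluctantly and should be the longer of the two new contacts. With a costly product at the end, the transition state should look like the product and the barrier should be high.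

Now to the optimised saddle point, beginning with the carbon-carbon contact. The structure has C8-C2 measuring 1.52 Å at the transition state, against C8-C2 measuring 1.47 Å at the product end of the path. The blind forecast of 1.95 Å for C8-C2 at the transition state came out 0.43 Å too long. The ring-closing contact comes next: the calculation finds N7-C1 measuring 2.12 Å, and N7-C1 measuring 1.46 Å at the product end of the path. On this distance, the blind forecast of 2.10 Å for N7-C1 at the transition state came out 0.02 Å too short, which counts as a hit. The bond that has to go shows N7-C2 measuring 1.34 Å at the reactant end of the path and N7-C2 measuring 1.87 Å at the transition state.

Distances tell only part of how far each bond has come. For what follows, the charges are IAO charges and the bond orders are of Wiberg's kind, in the IAO basis, at B3LYP-D3(BJ)/def2-SVP. Bond by bond, C8-C2 stands at 90% of its change in bond order at the transition state, while N7-C1 stands at 31% of its change in bond order. For the breaking bond, N7-C2 stands at 62% of its change in bond order. Over all of them, the three forming and breaking bonds have made 61% of their change in bond order on average. As to where the saddle point lies on the way, the blind forecast that the transition state would be late holds: the saddle point is late.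

The motion across the top is a single imaginary frequency of 455i cm-1, and of the stretching of the three forming and breaking bonds in the imaginary mode, N7-C2 makes up 85%. Charges move with it: the computed values are N7 with a charge of -0.35 e at the reactant end of the path and N7 with a charge of -0.51 e at the transition state. Its partner in the ring closure appears as C1 with a charge of 0.04 e at the reactant end of the path and C1 with a charge of 0.24 e at the transition state.

What remains is the cost. A word on conventions: unless something else is named, an energy here is an electronic energy at ωB97M-V/def2-TZVP on geometries from B3LYP-D3(BJ)/def2-SVP in the gas phase, and a barrier is counted from the minimum at the reactant end of the path. From one end of the path to the other the calculation gives a reaction energy of 11.3 kcal/mol in electronic energy between the minima at the two ends of the path at ωB97M-V/def2-TZVP//B3LYP-D3(BJ)/def2-SVP in the gas phase. The height of the pass was checked with a second functional, which returns a barrier of 62.0 kcal/mol in electronic energy above the minimum at the reactant end of the path at M06-2X/def2-TZVP//B3LYP-D3(BJ)/def2-SVP in the gas phase. The reference value is a barrier of 58.2 kcal/mol in electronic energy above the minimum at the reactant end of the path at ωB97M-V/def2-TZVP//B3LYP-D3(BJ)/def2-SVP in the gas phase. Against that figure, the blind forecast of 48.0 kcal/mol for the barrier in electronic energy above the minimum at the reactant end of the path at ωB97M-V/def2-TZVP//B3LYP-D3(BJ)/def2-SVP in the gas phase came out 10.2 kcal/mol too low.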